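In `CC(C)(F)[C:8]#[CH:5].C[S:6][OH:1]>>CC(C)(F)[C:8](=[CH2:5])[S@:6](C)=[O:1]` the bonds to be made are C5-H1 and C8-S6, and the bond to be broken is O1-H1. The step drawn here, read from left to right, is a syn addition of a sulfenic acid to an alkyne over five centres, giving the vinyl sulfoxide. The alkyne is terminal: C5 carries one hydrogen, and C8 carries a tertiary carbon that bears a fluorine atom and two methyl groups. The sulfenic acid has a methyl group on S6, and S6 is bonded to O1, which carries H1. In the product C5-C8 is drawn as a double bond, with C5 a methylene end bearing H1 and its original hydrogen. C8 now bears S6 beside the fluorinated carbon. S6 is a stereocentre as drawn, carrying the methyl group, C8 and O1, with the sulfur-oxygen bond drawn double. Gas phase, electronic energies, barriers from the separated molecules; the geometries come from B3LYP-D3(BJ)/def2-SVP. This step's barrier is 9.1 kcal/mol at B3LYP/def2-SVP and 2.1 kcal/mol at B3LYP-D3(BJ)/def2-SVP: it moves by -7.0 kcal/mol. In its class 338 steps are computed alike, median move -6.4 kcal/mol; eight of ten are found in the span from -9.1 kcal/mol to -5.1 kcal/mol: this step lies inside that span. For a next step computed alike expect the barrier at B3LYP-D3(BJ)/def2-SVP within 2.7 kcal/mol of its barrier at B3LYP/def2-SVP plus the class's median: eight of ten or more of the steps counted came within the allowance. Taken as it is, this step's barrier at B3LYP/def2-SVP misses the one at B3LYP-D3(BJ)/def2-SVP by 7.0 kcal/mol; once the median is added the distance is 0.6 kcal/mol (the sum: 2.7 kcal/mol): within the allowance. The 338 steps counted include this step.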